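Start at the reactant end of the path, before any bond has started to change, with the reaction as drawn: `C[C:4]1=[N:7][C@H:3](C)[CH2:1]1>>C[C:4](/[N:7]=[CH:3]/C)=[CH2:1]`. As drawn, from left to right, this step is a four-electron ring opening of a 1-azetine.

Reactant on its own: `C[C:4]1=[N:7][C@H:3](C)[CH2:1]1`, a four-membered ring of three carbons and one nitrogen, with one carbon-nitrogen double bond inside it. Note to self: walk the ring by label, because this is where slips happen. C4 is double-bonded to N7, N7 is single-bonded to C3, C3 is single-bonded to C1, and C1 is single-bonded to C4, which closes the ring. So each of C3 and C4 is bonded to both N7 and C1.

Now what the ring atoms bear. C4 carries a methyl group and no hydrogen. C3 carries a methyl group and one hydrogen, and it is the stereocentre of the drawn reactant. C1 is the methylene carbon of the ring, with two hydrogens and no other group. N7 carries nothing beyond its two ring neighbours. The two methyl groups are the only substituents in the molecule.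

Product on its own: `[CH2:1]=[C:4](C)/[N:7]=[CH:3]/C`, an open chain. Reading from the methylene end, the atoms run C1, C4, N7, C3. C1 is a terminal methylene double-bonded to C4, C4 is single-bonded to N7, and N7 is double-bonded to C3. C4 still carries its methyl group, and C3 still carries its methyl group and its hydrogen. As drawn, C3 is no stereocentre in the product.

The bond changes, one at a time. C1-C3 breaks, and it is the one bond lost in this step. C1-C4 rises to a double bond. N7-C3 rises to a double bond. C4-N7 drops to a single bond. Those last three bonds exist on both sides of the arrow and change order in place, and no new pair of atoms becomes bonded. No hydrogen moves: C1 has two in both structures and C3 has one in both. All four ring atoms take part, and the two methyl groups stay on C3 and C4 at both ends of the path.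

Counted from the minimum at the reactant end of the path, the energies are electronic, at B3LYP-D3(BJ)/def2-SVP in the gas phase; how far a bond has come is measured by the share made of its change in Wiberg bond order from end to end of the path. 33.3 kcal/mol is the barrier, -5.6 kcal/mol the reaction energy. The saddle point in numbers: C1-C3 2.12 Å (bond order 0.57). The breaking bond has come 44% of its way at the saddle point; the 284 steps of its class computed alike show a median of 46%, eight of ten between 44% and 50%: this step lies at the lower edge of that span, within a point of its end. These steps split at their median reaction energy, -6.2 kcal/mol: the more downhill half has its saddle points at a median of 45%, the other half at 47%: in this class the bonds have come less far at the saddle points of the more downhill steps; this step is of the less downhill half. Its class beside two others computed alike, in the order of their median reaction energies; each gives that median and the median of how far the bonds have come at the saddle points: an addition of a singlet carbene to an alkyne (a cyclopropene forms), 45 steps: -66.8 kcal/mol, 26%; a 1,3-dipolar cycloaddition of a nitrone to an alkene, 415 steps: -20.9 kcal/mol, 39%; this step's class, 284 steps: -6.2 kcal/mol, 46%. In this step's class the bonds have come within 4 points of the class's median in eight of ten or more of the steps: so much to allow for on a next step of the class; less far the more downhill that next step is.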